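`CC(C)[C:1](=[CH2:7])[CH2:9][B-:4](F)(F)[N+:5](C)=[CH2:2]`

Read off the drawing, an isopropyl group sits on C1, two fluorines on B4 and a methyl group on N5, and the step is drawn as `CC(C)[C:1](=[CH2:7])[CH2:9][B-:4](F)(F)[N+:5](C)=[CH2:2]>>CC(C)[C:1]([CH2:7][CH2:2][N:5](C)[B:4](F)F)=[CH2:9]`. As drawn, from left to right, this step is a transfer of the allyl group from boron to the imine carbon within the adduct of an allylborane with an imine, over a ring of six, giving an aminoborane. In the reactant `[CH2:7]=[C:1]([CH2:9][B-:4](F)(F)[N+:5](=[CH2:2])C)C(C)C`, C1 carries a double bond to the methylene carbon C7 and a single bond to C9, a methylene carbon joined to B4. B4 bears a formal negative charge and is bonded to N5, which bears a formal positive charge and a double bond to the methylene carbon C2. C7-C2 forms between the two methylene ends, and C9-B4 breaks. C1-C9 rises to a double bond, C7-C1 drops to a single bond, and N5-C2 drops to a single bond. In the product `[CH2:9]=[C:1]([CH2:7][CH2:2][N:5](C)[B:4](F)F)C(C)C`, C9 is a terminal methylene carbon on C1, and a chain of the two carbons C7 and C2 links C1 to N5. B4 has three neighbours there, and neither B4 nor N5 bears a formal charge. All barriers rest on electronic energies from B3LYP-D3(BJ)/def2-SVP; barriers are heights above the reactant at its lowest located minimum; every structure stays as optimised in the gas phase; a solvent model changes the energy alone. For this step the calculation gives a barrier of 3.7 kcal/mol in the gas phase and of 5.3 kcal/mol in a conductor-like polarizable continuum model of acetonitrile; the shift with the change of medium is +1.6 kcal/mol. In the class as counted, 192 steps, the barrier shifts by a median of +2.0 kcal/mol, in eight of ten steps by +1.1 kcal/mol to +3.1 kcal/mol; this step, itself counted, lies within that span. Where a further step of this class comes in, add 2.0 kcal/mol to the value in the gas phase, and the result estimates that step's barrier in the conductor-like model of acetonitrile, plus or minus 1.1 kcal/mol, the span's greatest distance from the median; the margin speaks of the shift alone and leaves open whether the continuum model is right; the margin of this class is larger than half of its median shift (1.1 kcal/mol against 2.0 kcal/mol): in eight of ten counted steps the barrier shifts the same way, by +1.1 kcal/mol at one end and +3.1 kcal/mol at the other, so the class gives the direction and not the size. Taking this step as the case, 3.7 kcal/mol plus 2.0 kcal/mol is 5.7 kcal/mol; the calculation in the conductor-like model of acetonitrile gives 5.3 kcal/mol; the gap, 0.4 kcal/mol, lies inside the margin; without the 2.0 kcal/mol of the rule the gap is 1.6 kcal/mol.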